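In `C[C:8](=[O:7])[N:1](C)[C:4](N)=O>>C/[C:8]([O:7][C:4](N)=O)=[N:1]\C`, N1 on the left carries a methyl group, the acetyl carbon C8 and the carbamoyl carbon C4.

In this step a carbon-oxygen bond forms, a carbon-nitrogen bond breaks, a carbon-nitrogen single bond becomes a double bond and a carbon-oxygen double bond becomes a single bond; the steps of its class, steps that start from one molecule, taken from two public data sets and computed anew, all share this pattern of bonds between the same elements. In the steps of one class the same bonds change and the same ones share an atom; the members have at most 10 non-hydrogen atoms.

What is the molecule at the start? It is a urea with a methyl group and an acetyl group on the same nitrogen, N1. C8 bears a methyl group and the carbonyl oxygen O7. C4 bears an amino group and a carbonyl oxygen of its own, which has no label.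

Which bonds change, and between which atoms? The carbamoyl carbon C4 passes from N1 to O7: C4-O7 forms and N1-C4 breaks. In the same step N1-C8 rises to a double bond and C8-O7 drops to a single bond. At the saddle point the reacting atoms N1, C8, O7 and C4 form a ring of four atoms.

What is new in the product, `C/[N:1]=[C:8](\C)[O:7][C:4](N)=O`? O7 now bridges C8 and C4. C8 bears its methyl group, O7 and the doubly bound N1, and N1 bears a methyl group and C8 alone.

Both barriers are electronic energies in the gas phase, counted from the minimum at the reactant end of the path, on geometries from B3LYP-D3(BJ)/def2-SVP.

At B3LYP/def2-SVP this step's barrier is 48.4 kcal/mol, at B3LYP-D3(BJ)/def2-SVP 49.6 kcal/mol: a move by +1.2 kcal/mol. The 122 steps of its class computed alike show +0.3 kcal/mol in the median for that change, eight of ten between -0.5 kcal/mol and +1.0 kcal/mol: this step lies over the upper end of that span. A small median move, +0.3 kcal/mol: the allowance is what to mind; for a next step of this class computed alike, add the class's median to its barrier at B3LYP/def2-SVP and allow 0.8 kcal/mol either way for the barrier at B3LYP-D3(BJ)/def2-SVP: in the class itself that held for eight of ten or more of the steps. For this step the sum of 48.4 kcal/mol and the median is 48.7 kcal/mol; the barrier at B3LYP-D3(BJ)/def2-SVP is 49.6 kcal/mol, 0.9 kcal/mol away, outside the allowance; without the median the distance is 1.2 kcal/mol. This step is one of the 122 steps counted.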